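The reactant `C[Si](C)(C)[C@@H]1C(=O)C=C1c1ccncc1` is a four-membered ring that holds a ketone carbonyl and one double bond. In the labelled form `C[Si](C)(C)[C@@H:7]1[C:8](=O)[CH:9]=[C:3]1c1ccncc1`, C7 carries the trimethylsilyl group and a hydrogen, and it stands between the carbonyl carbon C8 and C3. C3 carries the pyridyl group and is doubly bonded to C9, which bears a hydrogen and closes the ring to C8.

Two paths start from this structure, and the bonds that change are the same on both. C8-C7 breaks. C3-C7 rises to a double bond, C8-C9 rises to a double bond, and C9-C3 drops to a single bond. The ring is lost, and the carbonyl carbon ends as the centre of a ketene unit. What separates the paths is the name of the alkene that results. On the Z-alkene path the product is `C[Si](C)(C)/[CH:7]=[C:3](/[CH:9]=[C:8]=O)c1ccncc1`, with the silyl group and the pyridyl group on the same side of the C3-C7 double bond. On the E-alkene path the product is `C[Si](C)(C)/C=C(\C=C=O)c1ccncc1`, with these two groups on opposite sides.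

The forecaster reasoned that the two paths were the two conrotatory senses of one ring opening. It reasoned that the silyl group would swing outward on the Z-alkene path and inward toward C8 on the E-alkene path. The forecaster argued that a carbon-silicon bond would act as a good sigma donor. The forecaster mistakenly thought that silyl, as such a donor on the breaking carbon, should prefer outward rotation and that the inner position would force an antibonding interaction with the breaking bond; silyl can in fact accept electron density from that bond and is known to favour inward rotation in cyclobutenes. It thought that the large silyl group would be dragged past the forming ketene fragment on the inward path. The contact with the pyridyl group on the outward path was expected to develop mostly past the transition state and to matter less for the barrier. The pyridyl group should conjugate equally on both paths and should not discriminate between them. The forecaster expected that the Z-alkene path would have the lower barrier by a clear margin typical of a strong outward preference, which it wrongly ascribed to silyl.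

The level is ωB97M-V/def2-TZVP//B3LYP-D3(BJ)/def2-SVP in the gas phase and the energies are given in electronic energy, unless something else is named; a barrier is counted from the reactant at its lowest located minimum. The blind forecast that the Z-alkene path would have the lower barrier does not hold: the barrier in electronic energy above the reactant at its lowest located minimum at ωB97M-V/def2-TZVP//B3LYP-D3(BJ)/def2-SVP in the gas phase on the Z-alkene path, 27.8 kcal/mol, is higher than that on the E-alkene path, 23.9 kcal/mol. As for the size of the separation, the blind forecast of 4.0 kcal/mol for the gap by which the Z-alkene path would lie below the other, both barriers taken in electronic energy above the reactant at its lowest located minimum at ωB97M-V/def2-TZVP//B3LYP-D3(BJ)/def2-SVP in the gas phase, came out 7.9 kcal/mol too large.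

Taking the two paths side by side, the barrier in electronic energy above the reactant at its lowest located minimum at ωB97M-V/def2-TZVP//B3LYP-D3(BJ)/def2-SVP in the gas phase of the E-alkene path lies 3.9 kcal/mol below that of the Z-alkene path. The E-alkene path is favoured over the Z-alkene path, of the paths computed.

What then differs at the saddle points? The distance to read at each of them is that of the breaking bond, C8-C7. C8-C7 at the Z-alkene transition state, 2.12 Å, and that bond at the E-alkene transition state, 2.15 Å, are about the same. Bond orders are Wiberg bond orders in the IAO basis, at B3LYP-D3(BJ)/def2-SVP. On the position of the saddle points between reactant and product, the transition state is central in both paths.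

The two products come next, each an open-chain ketene that carries the same groups. For these two sides, the reaction energy in electronic energy between the separate, relaxed molecules of the two sides at ωB97M-V/def2-TZVP//B3LYP-D3(BJ)/def2-SVP in the gas phase on the Z-alkene path, 1.2 kcal/mol, and that on the E-alkene path, 1.9 kcal/mol, are about the same. Last come the barriers from the geometry optimisations themselves, where the barrier in electronic energy above the reactant at its lowest located minimum at B3LYP-D3(BJ)/def2-SVP in the gas phase on the Z-alkene path, 24.9 kcal/mol, is higher than that on the E-alkene path, 21.7 kcal/mol.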